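`C/[CH:4]=[CH:9]/[CH2:3][CH2:7]/[CH:5]=[CH:8]/Br`

A: Six carbons carry all the change: C4, C9, C3, C7, C5, C8. In `C/[CH:4]=[CH:9]/[CH2:3][CH2:7]/[CH:5]=[CH:8]/Br` they lie in a chain, with C4 and C8 as its ends. C4 bears the methyl group and C8 bears the bromine.

B: Then the ends have to meet. Which bonds do you draw as changing?

A: C4-C8 forms, and C3-C7 in the middle of the chain breaks. C9-C3 and C7-C5 each rise to a double bond. C4-C9 and C5-C8 each drop to a single bond. The outcome is `C[C@@H:4]([CH:9]=[CH2:3])[C@@H:8](Br)[CH:5]=[CH2:7]`, where C4 and C8 have become stereocentres and two vinyl groups hang from them.

B: One bond made, one bond broken, four bonds changing their order. What shape does the saddle point take?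

A: In the optimised transition state the reacting atoms form a ring of six atoms, a chair.

B: Now the energy. How high is the barrier, and is the answer one number or several?

A: A convention is needed at this point: the level is B3LYP-D3(BJ)/def2-SVP in the gas phase and the energies are given in electronic energy, unless something else is named; a barrier is counted from the reactant at its lowest located minimum. All other levels are single points on the structures optimised there. For the climb the calculation finds a 33.7 kcal/mol barrier in electronic energy above the reactant at its lowest located minimum at B3LYP-D3(BJ)/def2-SVP in the gas phase.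

B: And the two sides against each other?

A: Between them stands a reaction energy of 1.1 kcal/mol in electronic energy between the separate, relaxed molecules of the two sides at B3LYP-D3(BJ)/def2-SVP in the gas phase.

B: Keep the functional name and exchange the basis set. What comes out?

A: That single point has a 33.4 kcal/mol barrier in electronic energy above the reactant at its lowest located minimum at B3LYP-D3(BJ)/6-31G(d)//B3LYP-D3(BJ)/def2-SVP in the gas phase. Set against the geometry's own level, in electronic energy in the gas phase, the change from B3LYP-D3(BJ)/def2-SVP to B3LYP-D3(BJ)/6-31G(d)//B3LYP-D3(BJ)/def2-SVP moves the barrier, counted from the reactant at its lowest located minimum, by 0.2 kcal/mol, which counts as about the same.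

B: Next the level whose name lacks the dispersion term.

A: There the saddle point stands at a 38.6 kcal/mol barrier in electronic energy above the reactant at its lowest located minimum at B3LYP/6-31G(d)//B3LYP-D3(BJ)/def2-SVP in the gas phase. As for the shift, in electronic energy in the gas phase, the change from B3LYP-D3(BJ)/def2-SVP to B3LYP/6-31G(d)//B3LYP-D3(BJ)/def2-SVP raises the barrier, counted from the reactant at its lowest located minimum, by 5.0 kcal/mol. The same single points yield a reaction energy of 3.9 kcal/mol in electronic energy between the separate, relaxed molecules of the two sides at B3LYP/6-31G(d)//B3LYP-D3(BJ)/def2-SVP in the gas phase.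

B: Two levels with the triple-zeta basis remain. What do they say of this chair?

A: One of them returns a 37.7 kcal/mol barrier in electronic energy above the reactant at its lowest located minimum at M06-2X/def2-TZVP//B3LYP-D3(BJ)/def2-SVP in the gas phase, along with a reaction energy of 1.0 kcal/mol in electronic energy between the separate, relaxed molecules of the two sides at M06-2X/def2-TZVP//B3LYP-D3(BJ)/def2-SVP in the gas phase. Against the geometry's own level, in electronic energy in the gas phase, the change from B3LYP-D3(BJ)/def2-SVP to M06-2X/def2-TZVP//B3LYP-D3(BJ)/def2-SVP raises the barrier, counted from the reactant at its lowest located minimum, by 4.0 kcal/mol.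

B: And the remaining one?

A: Its answer is a 40.9 kcal/mol barrier in electronic energy above the reactant at its lowest located minimum at ωB97X-D/def2-TZVP//B3LYP-D3(BJ)/def2-SVP in the gas phase. For the two sides it has a reaction energy of 2.1 kcal/mol in electronic energy between the separate, relaxed molecules of the two sides at ωB97X-D/def2-TZVP//B3LYP-D3(BJ)/def2-SVP in the gas phase.

B: How wide is the shift there?

A: For this level, in electronic energy in the gas phase, the change from B3LYP-D3(BJ)/def2-SVP to ωB97X-D/def2-TZVP//B3LYP-D3(BJ)/def2-SVP raises the barrier, counted from the reactant at its lowest located minimum, by 7.2 kcal/mol.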